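Student: If I quote a barrier for this cycloaddition, how far does the number depend on the level it was obtained at?

Tutor: Start with the two molecules as drawn. The diene `Br/[CH:3]=[CH:4]/[CH:1]=[CH2:2]` is a chain of four carbons, C2, C1, C4 and C3; a bromine sits on C3, and C2 is a plain methylene end. The partner `O=C[C:5](Br)=[CH2:7]` has the double bond C7-C5; C5 bears both a bromine and the aldehyde group, and C7 is again a methylene end. In the product `O=C[C@@:5]1(Br)[C@H:3](Br)[CH:4]=[CH:1][CH2:2][CH2:7]1` two new bonds appear: C2-C7 forms between the two methylene ends, and C3-C5 forms between the two bromine-bearing carbons. Within the diene, C2-C1 drops to a single bond, C4-C3 drops to a single bond, and C1-C4 rises to a double bond. In the partner, C7-C5 drops to a single bond. The product is therefore a cyclohexene with the two bromines on neighbouring carbons.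

At the saddle point the reacting atoms form a ring of six atoms, the diene is s-cis, and the approach is exo. That saddle point and the minima on both sides were optimised at B3LYP-D3(BJ)/def2-SVP; every other level is a single point on those structures.

How high is the barrier, then, and what does the ring closure give back? One convention comes before any energy: unless something else is named, an energy here is an electronic energy at B3LYP-D3(BJ)/def2-SVP in the gas phase, and a barrier is counted from the separated molecules. At the geometry's own level the calculation gives a barrier of 7.7 kcal/mol in electronic energy above the separated molecules at B3LYP-D3(BJ)/def2-SVP in the gas phase. For the whole step it finds a -47.6 kcal/mol reaction energy in electronic energy between the separate, relaxed molecules of the two sides at B3LYP-D3(BJ)/def2-SVP in the gas phase.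

What do the other levels say of the same saddle point? Take the related one without the added correction and with another basis set: here we have a barrier of 18.5 kcal/mol in electronic energy above the separated molecules at B3LYP/6-31G(d)//B3LYP-D3(BJ)/def2-SVP in the gas phase. Against the starting value, in electronic energy in the gas phase, the change from B3LYP-D3(BJ)/def2-SVP to B3LYP/6-31G(d)//B3LYP-D3(BJ)/def2-SVP raises the barrier, counted from the separated molecules, by 10.8 kcal/mol.

Next, keep the geometry's method and change the basis set alone, which yields a barrier of 11.5 kcal/mol in electronic energy above the separated molecules at B3LYP-D3(BJ)/def2-TZVP//B3LYP-D3(BJ)/def2-SVP in the gas phase. As a difference, in electronic energy in the gas phase, the change from B3LYP-D3(BJ)/def2-SVP to B3LYP-D3(BJ)/def2-TZVP//B3LYP-D3(BJ)/def2-SVP raises the barrier, counted from the separated molecules, by 3.8 kcal/mol.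

Then come the two remaining levels. One of them returns a barrier of 16.0 kcal/mol in electronic energy above the separated molecules at ωB97X-D/def2-TZVP//B3LYP-D3(BJ)/def2-SVP in the gas phase. For it, in electronic energy in the gas phase, the change from B3LYP-D3(BJ)/def2-SVP to ωB97X-D/def2-TZVP//B3LYP-D3(BJ)/def2-SVP raises the barrier, counted from the separated molecules, by 8.4 kcal/mol. The other leads to a barrier of 16.1 kcal/mol in electronic energy above the separated molecules at ωB97M-V/def2-TZVP//B3LYP-D3(BJ)/def2-SVP in the gas phase.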